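`CC[S@@:3]([S:2][CH2:8]C)=[O:5]`

Start with the ring, everyone. Five atoms make it up at the transition state: H8, C8, S2, S3 and O5. You can trace that ring on the reaction as drawn, so put it on the board: `CC[S@@:3]([S:2][CH2:8]C)=[O:5]>>C[CH:8]=[S:2].CC[S:3][OH:5]`. The step drawn here, read from left to right, is a syn elimination of a thiosulfinate over five centres, giving a thiocarbonyl compound and a sulfenic acid.

Now read the left-hand side with me. In the thiosulfinate `C[CH2:8][S:2][S@@:3](=[O:5])CC`, S3 carries O5, an ethyl group and S2. S2 in turn is joined to C8, and C8 carries a methyl group, a second hydrogen and H8. Walk around the ring from H8 and you pass C8, then S2, then S3, then O5. On this side of the arrow, O5 and H8 are joined by no drawn bond.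

Now the right-hand side. The thiocarbonyl compound `C[CH:8]=[S:2]` holds C8 and S2, and the sulfenic acid `CC[S:3][OH:5]` holds S3, O5 and H8. Set the two sides against each other and you can list the changes yourself. H8-O5 is the one new bond. Two bonds break, H8-C8 and S2-S3. C8-S2 rises to a double bond, and S3-O5 drops to a single bond. So H8 leaves C8 for O5, and one molecule becomes two. The ethyl group on S3 and the methyl group on C8 stand outside the ring, and we leave them there.

You need two conventions before we walk the path. Unless something else is named, an energy here is an electronic energy at B3LYP-D3(BJ)/def2-SVP in the gas phase, and a barrier is counted from the minimum at the reactant end of the path. By bond order is meant the Wiberg bond order in the IAO basis.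

Keep your eye on H8 and on the bond S2-S3. At 23% of the stretch of the path in which the bonds change the electronic energy at B3LYP-D3(BJ)/def2-SVP in the gas phase is 6.4 kcal/mol above the minimum at the reactant end of the path, with H8-O5 at 1.73 Å (bond order 0.10), H8-C8 at 1.12 Å (0.83), S2-S3 at 2.48 Å (0.63).

Where does the transition state lie? The transition state comes at 52% of the stretch of the path in which the bonds change. And how far have the three forming and breaking bonds come there, counted by bond order? The three forming and breaking bonds have made 54% of their change in bond order at the transition state, on average: by that measure (under 40% early, over 60% late) it is central; where it lies on the way, in per cent of the stretch, is another measure. How high is this point? The climb comes out as a barrier in electronic energy above the minimum at the reactant end of the path at B3LYP-D3(BJ)/def2-SVP in the gas phase that comes to 16.5 kcal/mol. Right beside it stands a barrier in electronic energy above the minimum at the reactant end of the path at ωB97M-V/def2-TZVP//B3LYP-D3(BJ)/def2-SVP in the gas phase that comes to 27.8 kcal/mol.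

Now to H8 once more: do H8-C8 and H8-O5 change together, or one after the other? Along the path H8-C8 and H8-O5 change together.

Take H8-O5, H8-C8 and S2-S3 one more time. At 99% of the stretch of the path in which the bonds change the electronic energy at B3LYP-D3(BJ)/def2-SVP in the gas phase is 9.0 kcal/mol above the minimum at the reactant end of the path, with H8-O5 at 0.99 Å (bond order 0.79), H8-C8 at 1.96 Å (0.07), S2-S3 at 2.88 Å (0.15). Across the whole step the calculation finds an 8.0 kcal/mol reaction energy in electronic energy between the minima at the two ends of the path at B3LYP-D3(BJ)/def2-SVP in the gas phase. Oxidised sulfur needs a larger basis than def2-SVP. With the geometries unchanged, a better level, ωB97M-V/def2-TZVP, gives this step a reaction energy of +16.6 kcal/mol.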